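We begin at the sulfur end of `C[S@@+]([O-])c1ccc(-c2[nH][c:4](-[c:7]3ccc(F)c[cH:6]3)[c:3](-[c:1]3[c:8]([CH3:5])cnc[cH:11]3)[cH:9]2)cc1`. The sulfur carries a methyl group and an oxygen, and it sits on a benzene ring. At the opposite position of that benzene we step onto a pyrrole ring, landing on the carbon beside the nitrogen that carries a hydrogen. From that carbon we walk along the pyrrole through C9 to C3. Behind energies and coordinates stands OrbMol v2, a neural network potential. At C3 we leave the pyrrole along the bond C1-C3 and enter a pyridine ring, whose nitrogen lies opposite C1. We stop here and mark this bond on the board. Next to the axis, C4 bears an aryl ring, C9 bears a hydrogen, C8 bears a methyl group and C11 bears a hydrogen. The step is a biaryl-type turn through the plane. The drawing leaves us several questions. How far does the pyridine ring swing, and what angle does it hold at each stopping point? Which atoms of the pyridine ring meet which atoms of the pyrrole side? How tight do the contacts become on each edge? Does the fluorinated ring on C7 stay still while all this happens? And what does the passage cost?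

We take the shape first. At the saddle point the twist about C1-C3 comes to 1°; it is about 50° in the first minimum and about 55° in the second minimum. C1-C3 stays at 1.48 Å throughout. The angle C8-C1-C3 is 122° in the first minimum, 124° at the transition state and 122° in the second minimum. At the transition state C8 faces C9 and C11 faces C4. At the transition state the torsion angle C8-C1-C3-C4 comes to -179°. Where C8 passes C9, H5···H9 closes to 2.09 Å at the saddle. At the transition state, where C11 meets C4, H11···C7 is down to 2.30 Å. A turn about C4-C7 comes with the motion.

Now we write the energies beside the drawing. Gas-phase electronic energy is meant, counted from the starting form. The path runs through a saddle point 6.2 kcal/mol above the start. The path was traced from one starting conformer. The end lies at 0.3 kcal/mol against the start, which counts as level. The potential was fitted to ωB97M-V in def2-TZVPD. We close the board with the other sense of the turn. The passage with C8 facing C4 was not computed.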